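`CO/C=[C:3](/N)[CH2:5][NH2:9]`

Starting from the drawing: C3 carries an amino group, is double-bonded to a carbon bearing a methoxy group, and has C5 as its third neighbour; C5 is a methylene carbon bearing the amino nitrogen N9. The whole step: `CO/C=[C:3](/N)[CH2:5][NH2:9]>>[NH2+:9]=[CH-:5].CO/C=[CH:3]/N`. This step is classed by the bonds that change in it: a carbon-hydrogen bond forms, a carbon-carbon bond breaks, a carbon-hydrogen bond breaks and a carbon-nitrogen single bond becomes a double bond; the other members are steps that start from one molecule, taken from two public data sets and computed anew, that share this pattern. Membership goes by the changing bonds and by which of them share an atom, not by what else the molecule bears; the largest member has 10 non-hydrogen atoms.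

One reactant, seven non-hydrogen atoms, open-chain, with no ring anywhere in the drawing. C5 has four neighbours at the start: C3, N9, H5 and a second hydrogen. N9 is neutral and bears two hydrogens. C3 has three neighbours, none of them a hydrogen. Four bonds change, all among C3, C5, H5 and N9. C5-H5 breaks and C3-H5 forms, and in the same step C5-C3 breaks, leaving two separate molecules. At the saddle point three of the four named atoms form a ring, and the other labelled atom lies outside it. The fragment holding C3 is `CO/C=[CH:3]/N`: what is new there is the former H5 on C3, in the place C5 held. The fragment holding C5 is `[CH-:5]=[NH2+:9]`: C5-N9 rises to a double bond, C5 now bears one hydrogen and a formal negative charge, and N9 bears two hydrogens and a formal positive charge.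

The two barriers told here count from the minimum at the reactant end of the path; in this class one molecule passes through the saddle point; all at B3LYP-D3(BJ)/def2-SVP, geometries and harmonic frequencies too, as an ideal gas at 298.15 K and 1 atm. Three terms lead from the electronic barrier to the free energy of activation: zero-point energy, thermal enthalpy, and minus the temperature times the entropy, each as a change. In free energy the barrier of this step reads 71.7 kcal/mol, in electronic energy 77.8 kcal/mol: they differ by the correction, -6.1 kcal/mol. A lone molecule gives up neither its translation nor much of its rotation on the way up, so the entropy term stays small: -1.4 kcal/mol. -5.5 kcal/mol is the median correction over 89 of the class's steps, and -6.4 kcal/mol to -4.3 kcal/mol holds four in five of them; the step told here lies inside that range. On a further step of the class take 5.5 kcal/mol off the electronic barrier and keep a margin of 1.2 kcal/mol: that held in at least four of five counted steps. What the median correction gives here, 72.3 kcal/mol, misses the computed 71.7 kcal/mol by 0.6 kcal/mol: inside the margin.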